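`[CH:7]#[N+:9][O-:8].COC[C:6](C(F)F)=[O:5]`

We start with the ring on the board, five atoms in the product: C6, O8, N9, C7 and O5. The whole step goes up beside it: `[CH:7]#[N+:9][O-:8].COC[C:6](C(F)F)=[O:5]>>COC[C@@:6]1(C(F)F)[O:8][N:9]=[CH:7][O:5]1`. The step drawn here, read from left to right, is a 1,3-dipolar cycloaddition of a nitrile oxide to a carbonyl group. Partner A is `[CH:7]#[N+:9][O-:8]`, which bears C7, O8 and N9, and partner B is `COC[C:6](=[O:5])C(F)F`, which bears O5 and C6.

Let us read the drawing. Two bonds form, C7-O5 and O8-C6. O5-C6 drops to a single bond. C7-N9 is drawn triple on the left and double on the right. C7 carries one hydrogen, whereas C6 carries a difluoromethyl group and a methoxymethyl group. That leaves us with several open questions. How long are the two new contacts at the transition state? Which of them has come further? Which partner gives electrons, and what does each pay to bend into shape?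

Take the contacts. The optimised structure has C7-O5 at 1.99 Å and O8-C6 at 2.08 Å at the transition state. The bond orders are of Wiberg's kind, in the IAO basis and the charges are IAO charges, at B3LYP-D3(BJ)/def2-SVP. On that scale, the bond order of C7-O5 at the transition state, 0.31, and that of O8-C6, 0.31, are about the same, and the two forming bonds have made 30% of their change in bond order on average at the transition state. O8-C6 and C7-O5 are about equally far along at the transition state, with a synchronicity of 0.96 at the transition state. The bonds already present on the left stand at a bond order of 2.22 for C7-N9 at the transition state, a bond order of 1.55 for O5-C6 and a bond order of 1.34 for N9-O8. Where does this structure lie between the two ends? The transition state is early, and the path runs in one stage.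

Now, which way does charge move? Partner A has given up 0.10 e of charge at the transition state, and partner B has taken up 0.10 e of charge at the transition state. On the carbon of the first partner we find C7 with a charge of -0.16 e at the reactant end of the path and C7 with a charge of 0.02 e at the transition state. The frontier orbitals of the two separate molecules speak to the same question: the gap from the HOMO of partner B to the LUMO of partner A at B3LYP-D3(BJ)/def2-SVP, 7.5 eV, is larger than the gap from the HOMO of partner A to the LUMO of partner B at B3LYP-D3(BJ)/def2-SVP, 5.9 eV.

We can turn to energies. What follows is electronic energy at ωB97M-V/def2-TZVP on geometries from B3LYP-D3(BJ)/def2-SVP in the gas phase wherever nothing else is named, with each barrier counted from the complex of the two partners. How high is the pass? The calculation gives a 16.4 kcal/mol barrier in electronic energy above the complex of the two partners at ωB97M-V/def2-TZVP//B3LYP-D3(BJ)/def2-SVP in the gas phase. What does it cost to bend each partner into shape? The electronic distortion energy of partner B at B3LYP-D3(BJ)/def2-SVP in the gas phase, 7.7 kcal/mol, is smaller than that of partner A, 24.0 kcal/mol. Against that cost stands an electronic interaction energy of -21.3 kcal/mol between the two distorted partners at the transition state at B3LYP-D3(BJ)/def2-SVP in the gas phase. And where does the step end? The ring closes with a reaction energy in electronic energy between the minima at the two ends of the path at ωB97M-V/def2-TZVP//B3LYP-D3(BJ)/def2-SVP in the gas phase that comes to -37.3 kcal/mol.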